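Start with the bonds in `C[Se:7]c1ncco1.Clc1ccc([C:5](=[O:8])[O:2][OH:4])cc1>>C[Se@@:7](c1ncco1)=[O:4].Clc1ccc([C:5]([OH:8])=[O:2])cc1`: Se7-O4 and H4-O8 form, O4-H4 and O4-O2 break. The step drawn here, read from left to right, is an oxidation of a selenide to the selenoxide by a peracid.

Now read the two partners. The selenide carries a methyl group and a five-membered ring with one nitrogen and one oxygen in it. The other partner has a chlorinated benzene ring and a peracid group. What is attached to what in that group? C5 holds O8 by a double bond and O2 by a single bond, O2 is joined to O4, and O4 holds H4. On the right of the arrow, O4 stands on Se7 and the former H4 stands on O8. C5-O8 drops to a single bond, and O2-C5 rises to a double bond.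

That is the drawing. What can it leave open? Two things for today: how high is the barrier, and what do we mean by that one word? A saddle point can carry several correct numbers, and each of them needs its convention. Ours for this case: the setting, unless another is named: electronic energy, ωB97M-V/def2-TZVP//B3LYP-D3(BJ)/def2-SVP, the gas phase; a barrier is measured from the complex of the two partners.

How high, then? The saddle point of this step has a 23.9 kcal/mol barrier in electronic energy above the complex of the two partners at ωB97M-V/def2-TZVP//B3LYP-D3(BJ)/def2-SVP in the gas phase.

Is that number the barrier, full stop? Hold the structures fixed and vary the method. You keep the same atoms, the same saddle point and the same two minima, and you change the way the energy is evaluated.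

On the geometries optimised at B3LYP-D3(BJ)/def2-SVP, the saddle point's and those of the minima on both sides, the barrier in electronic energy above the complex of the two partners in the gas phase comes to 16.2 kcal/mol at B3LYP-D3(BJ)/def2-SVP, 9.7 kcal/mol at B3LYP/6-31G(d), 15.9 kcal/mol at PBE0-D3(BJ)/def2-TZVP, 22.4 kcal/mol at ωB97X-D/def2-TZVP and 23.9 kcal/mol at ωB97M-V/def2-TZVP.

Now set these values against the level that supplied the geometries. Which way does each shift go, and by how much? Take the second entry of that row. In electronic energy in the gas phase, the change from B3LYP-D3(BJ)/def2-SVP to B3LYP/6-31G(d)//B3LYP-D3(BJ)/def2-SVP lowers the barrier, counted from the complex of the two partners, by 6.5 kcal/mol. Next comes the third entry. In electronic energy in the gas phase, the change from B3LYP-D3(BJ)/def2-SVP to PBE0-D3(BJ)/def2-TZVP//B3LYP-D3(BJ)/def2-SVP moves the barrier, counted from the complex of the two partners, by 0.3 kcal/mol, which counts as about the same. Then the fourth. In electronic energy in the gas phase, the change from B3LYP-D3(BJ)/def2-SVP to ωB97X-D/def2-TZVP//B3LYP-D3(BJ)/def2-SVP raises the barrier, counted from the complex of the two partners, by 6.2 kcal/mol.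

Where does the step lead, once the saddle point is behind you? The step has a -31.8 kcal/mol reaction energy in electronic energy between the minima at the two ends of the path at B3LYP-D3(BJ)/def2-SVP in the gas phase. The same step has a -34.9 kcal/mol reaction energy in electronic energy between the minima at the two ends of the path at ωB97M-V/def2-TZVP//B3LYP-D3(BJ)/def2-SVP in the gas phase.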